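`CC(=O)[C:9]#[N+:8][O-:3].C[C:1](C(F)F)=[O:5]`

Five atoms make up the ring in which the bonds change: C9, N8 and O3 of the nitrile oxide, and C1 and O5 of the carbonyl group. The reaction as drawn is `CC(=O)[C:9]#[N+:8][O-:3].C[C:1](C(F)F)=[O:5]>>CC(=O)[C:9]1=[N:8][O:3][C@@:1](C)(C(F)F)[O:5]1`. As drawn, from left to right, this step is a 1,3-dipolar cycloaddition of a nitrile oxide to a carbonyl group. In the drawing, C9 carries the acetyl group, while C1 carries a methyl group and a difluoromethyl group. Two bonds form, C9-O5 and O3-C1, and the five atoms close into a ring. O5-C1 drops to a single bond. C9-N8 is drawn triple on the left and double on the right.

One saddle point separates the two ends of this step, yet its height is a number only once a few choices have been made. How high does the saddle point stand above the two molecules when they are far apart? What becomes of that height when the count opens at the pair already in contact? And how far does the figure move when the structures stay as they are and the energy alone is evaluated at another level of theory?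

A first figure needs a convention: what follows is electronic energy at ωB97M-V/def2-TZVP on geometries from B3LYP-D3(BJ)/def2-SVP in the gas phase, with each barrier counted from the separated molecules, wherever nothing else is named. On that footing the calculation gives a 10.2 kcal/mol barrier at ωB97M-V/def2-TZVP//B3LYP-D3(BJ)/def2-SVP in the gas phase, in electronic energy, above the separated molecules.

The starting point comes next. The two molecules also form a complex, a minimum of its own at the reactant end of the path, and the count can open there. From this minimum the same saddle point stands at a 17.0 kcal/mol barrier at ωB97M-V/def2-TZVP//B3LYP-D3(BJ)/def2-SVP in the gas phase, in electronic energy, above the complex of the two partners.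

The gap between the two zeros can also be read on the level that produced the geometries. Counted from the complex of the two partners the barrier in electronic energy at B3LYP-D3(BJ)/def2-SVP in the gas phase is 8.2 kcal/mol higher than counted from the separated molecules. Keep basis-set superposition in mind: with a double-zeta basis, partners that sit close use each other's basis functions, so the complex and the saddle point both come out a few kcal/mol too low relative to the separated molecules.

The level of theory is the remaining question. Here the geometries are held fixed, and each level evaluates the energy anew. In the calculation, one set of structures, the saddle point and the minima on both sides as optimised at B3LYP-D3(BJ)/def2-SVP, gives a barrier in electronic energy above the separated molecules in the gas phase of 7.5 kcal/mol at B3LYP-D3(BJ)/def2-SVP, 11.6 kcal/mol at B3LYP/6-31G(d), 11.3 kcal/mol at B3LYP-D3(BJ)/def2-TZVP, 9.0 kcal/mol at M06-2X/6-31G(d) and 10.2 kcal/mol at ωB97M-V/def2-TZVP. Each entry can then be compared with the level on which the structures were optimised. Taking the entries in turn, set against B3LYP-D3(BJ)/def2-SVP, B3LYP/6-31G(d)//B3LYP-D3(BJ)/def2-SVP raises the barrier, counted from the separated molecules, by 4.1 kcal/mol; both barriers are in electronic energy in the gas phase. Next, set against B3LYP-D3(BJ)/def2-SVP, B3LYP-D3(BJ)/def2-TZVP//B3LYP-D3(BJ)/def2-SVP raises the barrier, counted from the separated molecules, by 3.8 kcal/mol; both barriers are in electronic energy in the gas phase. The third comparison is with the other functional: set against B3LYP-D3(BJ)/def2-SVP, M06-2X/6-31G(d)//B3LYP-D3(BJ)/def2-SVP raises the barrier, counted from the separated molecules, by 1.5 kcal/mol; both barriers are in electronic energy in the gas phase.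

Where does the step lead? The path ends at `CC(=O)[C:9]1=[N:8][O:3][C@@:1](C)(C(F)F)[O:5]1`, a five-membered ring in which C1, the carbonyl carbon on the left, carries both O3 and O5. The step has a -24.1 kcal/mol reaction energy at B3LYP-D3(BJ)/def2-SVP in the gas phase, in electronic energy, between the minima at the two ends of the path. The calculation also finds a -32.4 kcal/mol reaction energy at ωB97M-V/def2-TZVP//B3LYP-D3(BJ)/def2-SVP in the gas phase, in electronic energy, between the minima at the two ends of the path.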